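How high is the barrier of this step in two kinds of calculation, and what do I allow for on a next step of its class?

Start with the groups at the reacting atoms in the reaction as drawn: `COc1cccc(C[S:2][O:3][CH2:5][C:7]#[CH:6])c1>>COc1cccc(C[S@@:2]([CH:6]=[C:7]=[CH2:5])=[O:3])c1`. As drawn, from left to right, this step is a [2,3]-sigmatropic rearrangement of a propargylic sulfenate to an allenyl sulfoxide.

In the reactant, the five reacting atoms lie in an open chain. Sulfur S2 has two single bonds, one to O3 and one to a methylene carbon that carries no label. That methylene joins S2 to a benzene ring, and the ring bears a methoxy group meta to it. O3 links S2 to C5. C5 is a methylene bonded to O3 and C7, which makes it the propargylic carbon. C7 and C6 share the carbon-carbon triple bond, and C6 is the terminal end of the chain, bearing one hydrogen. The benzene ring, the methoxy group and the benzyl methylene stand outside the bonds that change, and they stay on S2 throughout.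

Now the changes, as the two drawings give them. C5-O3 breaks. C6-S2 forms, which places the new bond at the alkyne carbon that is remote from C5. C7-C5 rises to a double bond, and O3-S2 rises to a double bond. C6-C7, triple as drawn in the reactant, is a double bond in the product. At the saddle point S2, O3, C5, C7 and C6 form a ring of five atoms.

New in the product is the allenyl group on S2, ending in C5 as a terminal methylene. O3 now bears sulfur alone, and S2 is drawn as a stereocentre.

On geometries from B3LYP-D3(BJ)/def2-SVP throughout: electronic energies in the gas phase, with barriers from the reactant at its lowest located minimum. The barrier of this step: 21.4 kcal/mol at B3LYP-D3(BJ)/def2-SVP; 17.2 kcal/mol at B3LYP-D3(BJ)/def2-TZVP; the move, -4.2 kcal/mol. For that change the class's median is -5.2 kcal/mol over 66 steps computed alike; eight of ten lie between -6.0 kcal/mol and -4.3 kcal/mol; this step lies over the upper end of that span. For a next step of this class computed alike: add the class's median to the barrier at B3LYP-D3(BJ)/def2-SVP and allow for 0.9 kcal/mol: in eight of ten or more of these steps the sum lay that near the barrier at B3LYP-D3(BJ)/def2-TZVP. For this step the sum did not come within the allowance: 16.2 kcal/mol, 1.0 kcal/mol from its barrier at B3LYP-D3(BJ)/def2-TZVP; without the median added the miss is 4.2 kcal/mol; this step is one of the 66 steps counted.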